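Find the ring of six atoms in which the bonds change, and read it off this reaction: `C[C:8](=[O:7])[O:6][C@@H:2](c1cccc(Cl)c1)[CH3:9]>>C[C:8]([OH:7])=[O:6].Clc1cccc([CH:2]=[CH2:9])c1`. As drawn, from left to right, this step is an ester pyrolysis (syn elimination of an acid from a carboxylic or carbonic ester).

Which atoms make up that ring? Going round it, you meet H9, C9, C2, O6, C8 and O7. What stands on the left? One molecule, an acetate ester of a secondary benzylic alcohol. In its ester group, C8 is the carbonyl carbon and carries a methyl group, O7 is the carbonyl oxygen, and O6 is the oxygen that links C8 to C2. C2 bears a phenyl ring with a chlorine in the meta position, and it is a stereocentre as drawn. C9 is the methyl carbon on C2, and H9 is one of its three hydrogens.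

What stands on the right? Two molecules: acetic acid and meta-chlorostyrene. Which bond is new? H9-O7 forms, and O7 is now the hydroxyl oxygen of the acid. Which bonds are gone? H9-C9 breaks, and C2-O6 breaks. What becomes of the bonds between those atoms? C9-C2 rises to a double bond, the vinyl group of the styrene. O6-C8 rises to a double bond, and C8-O7 drops to a single bond. On the right, C2 is no longer a stereocentre.

The class is one in which one molecule becomes two; both reaction energies are differences between the separate, relaxed molecules of the two sides, product side less reactant side; geometries, harmonic frequencies and energies are all computed at B3LYP-D3(BJ)/def2-SVP in the gas phase. A correction of -2.3 kcal/mol leads from this step's reaction energy of 19.3 kcal/mol in electronic energy to 17.0 kcal/mol with zero-point energy. Zero-point energy is what vibrations hold even at absolute zero; one molecule ends as two, so some vibrations have turned into free motion, and the product side holds less zero-point energy. Taking every class together, over 8,144 computed steps in which one molecule becomes two, none larger than 24 non-hydrogen atoms, the middle one of the corrections is -3.8 kcal/mol; four in five stay between -5.0 kcal/mol and -2.4 kcal/mol; for any such step of a class not counted here: take 3.8 kcal/mol off its electronic reaction energy; margin 1.4 kcal/mol. Within the class, over 226 counted steps, the correction has its median at -3.0 kcal/mol; -3.5 kcal/mol to -2.4 kcal/mol holds four of five; this step's own correction lies over that range. The finer rule puts the reaction energy with zero-point energy of a further step of the class at its electronic reaction energy less 3.0 kcal/mol, margin 0.6 kcal/mol (how far that range reaches from its median); such a margin covers the correction alone and says nothing of how accurate either reaction energy is. For this step the count of molecules alone leads to 15.5 kcal/mol, the calculation to 17.0 kcal/mol: a gap of 1.5 kcal/mol, outside the count's margin of 1.4 kcal/mol. With the class's median instead, 19.3 kcal/mol less 3.0 kcal/mol makes 16.3 kcal/mol, 0.7 kcal/mol away from the computed 17.0 kcal/mol, outside the class's margin of 0.6 kcal/mol; the nearer estimate is the class's.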